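Look first at what sits on the reacting atoms in `N#C[C:6]1=[CH:4][CH:2]=[CH:9]C1.C[C:7]#[C:3]C#N>>C[C:7]1=[C:3](C#N)[C@@:6]2(C#N)C[C@@H:9]1[CH:2]=[CH:4]2`. On the ring, C6 carries a cyano group and C9 carries a hydrogen, and the ring's methylene carbon is bonded to both of them. On the alkyne, C3 carries a cyano group and C7 carries a methyl group. As drawn, from left to right, this step is a Diels-Alder reaction with an alkyne as the dienophile. Two new bonds form, C6-C3 and C9-C7, so the two cyano-bearing carbons end up joined and the methyl-bearing carbon ends up on C9. C4-C2 rises to a double bond, C6-C4 and C2-C9 drop to single bonds, and C3-C7 goes from a triple bond to a double bond.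

The saddle point and the minima on both sides were optimised at B3LYP-D3(BJ)/def2-SVP, and at that saddle point the reacting atoms form a ring of six atoms. How high is the barrier, and what is the reaction energy? How far do those two numbers differ from level to level on the same structures?

What follows is electronic energy at B3LYP-D3(BJ)/def2-SVP in the gas phase, with each barrier counted from the separated molecules, wherever nothing else is named. The calculation puts the saddle point at a 17.1 kcal/mol barrier in electronic energy above the separated molecules at B3LYP-D3(BJ)/def2-SVP in the gas phase. The step as a whole comes with a reaction energy of -27.8 kcal/mol in electronic energy between the separate, relaxed molecules of the two sides at B3LYP-D3(BJ)/def2-SVP in the gas phase.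

Every other level here is a single point on those same structures. Start by keeping the basis set and taking away the dispersion term, which brings a 26.4 kcal/mol barrier in electronic energy above the separated molecules at B3LYP/def2-SVP//B3LYP-D3(BJ)/def2-SVP in the gas phase. The same single point yields a reaction energy of -18.5 kcal/mol in electronic energy between the separate, relaxed molecules of the two sides at B3LYP/def2-SVP//B3LYP-D3(BJ)/def2-SVP in the gas phase. At B3LYP-D3(BJ)/def2-SVP, in electronic energy, the D3(BJ) dispersion term lowers the barrier, counted from the separated molecules, by 9.3 kcal/mol.

Now put the dispersion term back and change the basis set alone. This single point brings a 16.0 kcal/mol barrier in electronic energy above the separated molecules at B3LYP-D3(BJ)/6-31G(d)//B3LYP-D3(BJ)/def2-SVP in the gas phase. For the whole step it yields a reaction energy of -28.8 kcal/mol in electronic energy between the separate, relaxed molecules of the two sides at B3LYP-D3(BJ)/6-31G(d)//B3LYP-D3(BJ)/def2-SVP in the gas phase. In electronic energy in the gas phase, the change from B3LYP-D3(BJ)/def2-SVP to B3LYP-D3(BJ)/6-31G(d)//B3LYP-D3(BJ)/def2-SVP lowers the barrier, counted from the separated molecules, by 1.1 kcal/mol.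

The last single point changes functional and basis set at once, and it brings a 23.0 kcal/mol barrier in electronic energy above the separated molecules at ωB97X-D/6-311+G(d,p)//B3LYP-D3(BJ)/def2-SVP in the gas phase. For the whole step it yields a reaction energy of -31.1 kcal/mol in electronic energy between the separate, relaxed molecules of the two sides at ωB97X-D/6-311+G(d,p)//B3LYP-D3(BJ)/def2-SVP in the gas phase. In electronic energy in the gas phase, the change from B3LYP-D3(BJ)/def2-SVP to ωB97X-D/6-311+G(d,p)//B3LYP-D3(BJ)/def2-SVP raises the barrier, counted from the separated molecules, by 5.9 kcal/mol.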